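`C[Si](C)(C)C/[CH:6]=[CH:7]/[C:8](C)=[N+:3]=[N-:9]`

Notes for later. Around the reacting atoms as drawn: C6 carries one hydrogen and a trimethylsilylmethyl group, C7 one hydrogen, C8 a methyl group, and N9 is the terminal nitrogen of the diazo group. The whole step: `C[Si](C)(C)C/[CH:6]=[CH:7]/[C:8](C)=[N+:3]=[N-:9]>>C[Si](C)(C)C[C@H:6]1[CH:7]=[C:8](C)[N:3]=[N:9]1`. As drawn, from left to right, this step is a 1,5-electrocyclisation of a vinyldiazo compound to a 3H-pyrazole. The left molecule is an open chain: C6 and C7 share a trans alkene, a single bond C7-C8 links it to the diazo carbon C8, and the diazo group runs C8, N3, N9, with a formal plus on N3 and a formal minus on N9. The right molecule is a five-membered ring of C6, C7, C8, N3 and N9, with no formal charge on either nitrogen. One bond is new as drawn, C6-N9, and no bond is gone. C6-C7 drops to a single bond. C7-C8 rises to a double bond. C8-N3 drops to a single bond. C6 now has four single bonds, to its hydrogen, to the methylene of the silicon-bearing group, to C7 and to N9, and the product is drawn with a defined configuration at this carbon. Both molecules are neutral overall. By reaction energy is meant the difference between the reactant and the product, each at its lowest located minimum; the two levels differ in how the energy is computed, not in the structures: the geometries are those of B3LYP-D3(BJ)/def2-SVP; electronic energies in the gas phase are used throughout. The reaction energy of this step is -7.5 kcal/mol at B3LYP-D3(BJ)/def2-SVP, -15.7 kcal/mol at ωB97M-V/def2-TZVP: the reaction energy shifts by -8.2 kcal/mol. Over 99 counted steps of this class, the same change of level shifts the reaction energy by -6.7 kcal/mol in the median, by -8.0 kcal/mol to -5.7 kcal/mol in eight of ten; not among those counted, this step lies under that span. On a further step of the class, the reaction energy at ωB97M-V/def2-TZVP is estimated as the one at B3LYP-D3(BJ)/def2-SVP less 6.7 kcal/mol, allowing 1.3 kcal/mol, as far as that span reaches from the median; it is the shift's spread that the margin measures: how near either level comes to the true value is another matter. This step by the rule: -7.5 kcal/mol less 6.7 kcal/mol comes to -14.2 kcal/mol, against -15.7 kcal/mol at ωB97M-V/def2-TZVP, a gap of 1.5 kcal/mol, outside the margin; taken over unchanged, the value at B3LYP-D3(BJ)/def2-SVP would lie 8.2 kcal/mol from the one at ωB97M-V/def2-TZVP.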